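`C[C:6](C)=[N+:7]=[N-:4].CCC(=O)[C:9](C)=[CH2:2]`

I start with the structures. C6 carries two methyl groups and is bonded to N7, and N7 is bonded to the terminal N4. C9 carries a methyl group and a propanoyl group. C2 is a bare methylene end, doubly bonded to C9. The step as drawn: `C[C:6](C)=[N+:7]=[N-:4].CCC(=O)[C:9](C)=[CH2:2]>>CCC(=O)[C@:9]1(C)[N:4]=[N:7][C:6](C)(C)[CH2:2]1`. The step drawn here, read from left to right, is a 1,3-dipolar cycloaddition of a diazo compound to an alkene. Two bonds form: C6-C2 and N4-C9. C2-C9 drops to a single bond, and C6-N7 drops to a single bond. The product has a five-membered ring of C9, N4, N7, C6 and C2. At the transition state the reacting atoms form a ring of five atoms, and the arrangement is s-cis: the carbonyl oxygen stands on the same side of its bond to C9 as the double bond C2-C9.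

How high is the climb? The forecaster reasoned that C6 would be nucleophilic and that its two methyl groups would make it more so. It thought the carbonyl group would leave C2 electron-poor through conjugation. The forecaster concluded that this match would help the barrier. It reasoned that C6 and C9 would both become quaternary at some cost. The forecaster assumed that the enone would lose conjugation on the way, and that the barrier would end somewhat above the simplest diazo additions.

How far down does the step go? The forecaster reasoned that two pi bonds becoming two sigma bonds should be strongly favourable. It thought two quaternary centres in a small ring would trim the gain, and that removing the carbonyl from conjugation with the alkene would trim it too.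

Now I fix the convention: here the level is ωB97M-V/def2-TZVP//B3LYP-D3(BJ)/def2-SVP in the gas phase, energies are told in electronic energy and a barrier is measured from the separated molecules, save where something else is named. I begin with the electronic energy, and the calculation gives a 5.4 kcal/mol barrier at ωB97M-V/def2-TZVP//B3LYP-D3(BJ)/def2-SVP in the gas phase, in electronic energy, above the separated molecules. The blind forecast of 12.0 kcal/mol for the barrier in electronic energy above the separated molecules at ωB97M-V/def2-TZVP//B3LYP-D3(BJ)/def2-SVP in the gas phase came out 6.6 kcal/mol too high.

I go on through the kinds of energy, one at a time. Next comes a 6.9 kcal/mol barrier at ωB97M-V/def2-TZVP//B3LYP-D3(BJ)/def2-SVP in the gas phase, in electronic energy with zero-point energy, above the separated molecules. Enthalpy is my next stop, with a 6.1 kcal/mol barrier at ωB97M-V/def2-TZVP//B3LYP-D3(BJ)/def2-SVP in the gas phase, in enthalpy, above the separated molecules.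

Now free energy. The free energy of activation is the difference in free energy between the transition state and the starting molecules. The harmonic treatment gives a 20.2 kcal/mol barrier at ωB97M-V/def2-TZVP//B3LYP-D3(BJ)/def2-SVP in the gas phase, in free energy (harmonic, 1 atm), above the separated molecules. Treating the low modes differently, the calculation has a 20.5 kcal/mol barrier at ωB97M-V/def2-TZVP//B3LYP-D3(BJ)/def2-SVP in the gas phase, in free energy (low modes after Grimme, 1 atm), above the separated molecules. Changing the standard state brings me to an 18.7 kcal/mol barrier at ωB97M-V/def2-TZVP//B3LYP-D3(BJ)/def2-SVP in the gas phase, in free energy (low modes after Grimme, 1 M), above the separated molecules. The harmonic counterpart is an 18.3 kcal/mol barrier at ωB97M-V/def2-TZVP//B3LYP-D3(BJ)/def2-SVP in the gas phase, in free energy (harmonic, 1 M), above the separated molecules.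

That settles the climb, and I turn to where the step leads. The step shows a reaction energy of -37.0 kcal/mol at ωB97M-V/def2-TZVP//B3LYP-D3(BJ)/def2-SVP in the gas phase, in electronic energy, between the minima at the two ends of the path. I also find a reaction energy of -27.9 kcal/mol at B3LYP-D3(BJ)/def2-SVP in the gas phase, in electronic energy, between the minima at the two ends of the path. I finish with a reaction energy of -42.5 kcal/mol at ωB97M-V/def2-TZVP//B3LYP-D3(BJ)/def2-SVP in the gas phase, in electronic energy, between the separate, relaxed molecules of the two sides. The blind forecast of -32.0 kcal/mol for the reaction energy in electronic energy between the separate, relaxed molecules of the two sides at ωB97M-V/def2-TZVP//B3LYP-D3(BJ)/def2-SVP in the gas phase came out 10.5 kcal/mol too high.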